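Both reactions use the same first reactant, `NC(=O)O`, and let it add to a terminal alkene. In the labelled drawing `O=[C:2](O)[NH2:3].CN[CH:8]=[CH2:4]>>CN[CH:8]([C:2](=O)O)[CH2:4][NH2:3]` the carboxyl carbon C2 is bonded to the amino nitrogen N3, and the alkene is made of the methylene carbon C4 and the substituted carbon C8. Between reactants and product, C8-C2 forms, C4-N3 forms and C2-N3 breaks, while C8-C4 drops to a single bond. The four reacting atoms make up a ring of four at the transition state. The product is a single molecule, `CNC(CN)C(=O)O`.

The one thing that is changed is the group on C8. In the methylamino member the alkene is `[CH2:4]=[CH:8]NC`, with a nitrogen bonded directly to C8. In the methyl member the alkene is `[CH2:4]=[CH:8]C`, with a carbon in that place, and the product is `C[CH:8]([CH2:4][NH2:3])[C:2](=O)O`. The varied group sits on an atom that receives a new bond, and next to C4, which receives the other.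

The forecaster reasoned that a methyl group would do little to the alkene. It reasoned that the methylamino group would act as a strong donor into the double bond. The forecaster pictured positive character building up at C8, and it thought that the neighbouring nitrogen would spread that charge out. It expected C4 to take up N3 more readily for the same reason. The forecaster concluded that the methylamino member should need the smaller climb.

For the heights a convention is needed: energies are given in electronic energy at B3LYP-D3/TZVP in the gas phase, unless something else is named, and a barrier is counted from the separate reactants, each as the data set optimised it on its own. The energies are the RGD1 data set's own, at B3LYP-D3/TZVP; the set assigned each saddle point to its reaction with a trained classifier and reports no path followed from any of them at a DFT level; bond orders and charges are ours, at B3LYP-D3(BJ)/def2-SVP on the data set's geometries. On the two barriers: the blind forecast that the methylamino member would have the lower barrier does not hold: the barrier in electronic energy at B3LYP-D3/TZVP in the gas phase (above the separate reactants, each as the data set optimised it on its own) for the methylamino member, 54.1 kcal/mol, is higher than that for the methyl member, 50.3 kcal/mol. As a difference between the two, the barrier in electronic energy at B3LYP-D3/TZVP in the gas phase (above the separate reactants, each as the data set optimised it on its own) of the methylamino member lies 3.8 kcal/mol above that of the methyl member. On the size of the gap: the blind forecast of 5.0 kcal/mol for the gap by which the methylamino member would lie below the other, both barriers taken in electronic energy at B3LYP-D3/TZVP in the gas phase (above the separate reactants, each as the data set optimised it on its own), came out 8.8 kcal/mol too large.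

Now the two transition states. To say how far a bond has changed, a measure is needed: bond orders are Wiberg bond orders in the IAO basis, at B3LYP-D3(BJ)/def2-SVP on the data set's geometries. The group stands on C8. The bond to ask about next is C8-C2, set against the breaking bond. For the member with nitrogen on C8, at the transition state of the methylamino member, C2-N3 is less advanced than C8-C2. For the other, C8-C2 is further along than C2-N3 at the transition state of the methyl member. Then the two bonds at N3, by length: C2-N3 at the transition state of the methylamino member, 1.52 Å, is shorter than C4-N3, 2.01 Å. With carbon on C8, C4-N3 at the transition state of the methyl member, 2.00 Å, is longer than C2-N3, 1.53 Å. Setting the two saddle points side by side, the two members are about the same in the C8-C2 distance, the C4-N3 distance, the C2-N3 distance, the share of its change in bond order that C8-C2 has made, the share of its change in bond order that C4-N3 has made and the share of its change in bond order that C2-N3 has made, all at the transition state. On their position, the transition state is central in both members.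

What remains is the product side, where the calculation finds that the reaction energy in electronic energy at B3LYP-D3/TZVP in the gas phase (between the molecules of the two sides, each as the data set optimised it on its own) for the methylamino member, -9.4 kcal/mol, is higher than that for the methyl member, -15.6 kcal/mol.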